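On seeing the structures, the forecaster thought of an oxygen atom handed from a peroxy acid to a carbon-carbon double bond. The drawn structures fix what has to happen. Partner A is `O=C/[CH:4]=[CH:5]/c1ccco1`, which bears C4 and C5, and partner B is `C[C:1](=[O:2])[O:7][OH:3]`, which bears C1, O2, O3, O7 and H3. In partner B the hydroxyl oxygen O3 is bonded to H3 and to O7, and O7 is bonded to the carbonyl carbon C1, which carries O2. In partner A, C4 bears the aldehyde group and C5 bears the furan ring. In the product O3 bridges C4 and C5 in a three-membered ring, and the former H3 stands on O2 of the acid that is released.

The forecaster reasoned that the aldehyde group would pull electron density out of the double bond, and that this should make the transfer of an electrophilic oxygen harder than for a plain alkene. The forecaster argued that the furan ring would push density back and should offset part of that handicap. For the s-trans arrangement it expected no direct interaction between the aldehyde carbonyl and the peroxy acid, so that the barrier should be set by the electronic handicap alone. The peroxide link was expected to be well stretched at the saddle point, somewhere midway to dissociation. The forecaster pictured the proton as trailing the oxygen, so that H3 should still belong to O3 while its distance to O2 would already have closed in from a non-bonded contact. The forecaster judged the oxygen transfer to be at mid-course and the proton transfer at its start, and from this it concluded that the transition state should be central.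

Now to the optimised saddle point, in which the aldehyde carbonyl is s-trans to the reacting double bond, beginning with the peroxide link. The calculation finds an O3-O7 distance of 1.43 Å at the reactant end of the path, and the stretched link shows an O3-O7 distance of 1.89 Å at the transition state. The forecast of 1.88 Å for O3-O7 is 0.01 Å shorter than the calculated value and counts as a hit. The proton comes next: the saddle point has an O3-H3 distance of 1.02 Å and an H3-O2 distance of 1.58 Å. On the contact between H3 and O2, the forecast of 1.40 Å for H3-O2 is 0.18 Å shorter than the calculated value. At the two carbon atoms, C5-O3 at the transition state, 2.26 Å, is longer than C4-O3, 1.90 Å.

How far has each bond come? A convention is needed here: by bond order is meant the Wiberg bond order in the IAO basis, by charge the IAO charge, at B3LYP-D3(BJ)/def2-SVP. On that measure, O3-O7 stands at 53% of its change in bond order at the transition state, and C4-O3 stands at 45% of its change in bond order. For the second carbon, C5-O3 stands at 21% of its change in bond order. In the proton relay, H3-O2 stands at 15% of its change in bond order, and O3-H3 stands at 13% of its change in bond order. Over the whole set, the several forming and breaking bonds have made 29% of their change in bond order on average. As to where the saddle point lies on the path, the blind forecast that the transition state would be central does not hold: the saddle point is early.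

The height of the saddle point remains. For the energies, what follows is electronic energy at PBE0-D3(BJ)/def2-TZVP on geometries from B3LYP-D3(BJ)/def2-SVP in the gas phase wherever nothing else is named, with each barrier counted from the complex of the two partners. The computed climb is a 24.8 kcal/mol barrier in electronic energy above the complex of the two partners at PBE0-D3(BJ)/def2-TZVP//B3LYP-D3(BJ)/def2-SVP in the gas phase. The blind forecast of 20.5 kcal/mol for the barrier in electronic energy above the complex of the two partners at PBE0-D3(BJ)/def2-TZVP//B3LYP-D3(BJ)/def2-SVP in the gas phase lies 4.3 kcal/mol under the calculated value.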